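`N#Cc1cccc([N:6]=[N+:9]=[N-:4])c1.N#C/[CH:7]=[CH:3]\C#N`

Notes for later, reading from the drawing outward. On the azide, N6 is the nitrogen bonded to the benzene ring, and a cyano group sits on that ring, meta to N6. N9 is the middle nitrogen of the chain and carries the formal plus charge. N4 is the terminal nitrogen and carries the formal minus charge. On the alkene, C7 and C3 are the two carbons of the double bond. Each of them bears one hydrogen and one cyano group, and the two cyano groups are drawn cis to each other.

The step as drawn: `N#Cc1cccc([N:6]=[N+:9]=[N-:4])c1.N#C/[CH:7]=[CH:3]\C#N>>N#Cc1cccc([N:6]2[N:9]=[N:4][C@@H:3](C#N)[C@H:7]2C#N)c1`.

The step drawn here, read from left to right, is a 1,3-dipolar cycloaddition of an azide to an alkene.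

Now the two sides against each other. The terminal nitrogen N4 ends up bonded to C3, and N6, still on the benzene ring, ends up bonded to C7. So N6-C7 and N4-C3 are the two new bonds. C7-C3 drops to a single bond, and N6-N9 drops to a single bond. The product holds a five-membered ring of three nitrogens and two carbons. All three cyano groups come through the drawing unchanged, and the formal charges of the azide are gone on the right-hand side.

Three things to find out along the path: the place of the transition state, how far the new bonds have come there, and the height of the barrier. Conventions for the numbers come next.

What follows is electronic energy at B3LYP-D3(BJ)/def2-SVP in the gas phase, with each barrier counted from the complex of the two partners, wherever nothing else is named. Bond orders are Wiberg bond orders in the IAO basis and charges are IAO charges.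

The atoms to watch are N6 and C7, and N4 and C3: 25% into the stretch of the path in which the bonds change, the electronic energy at B3LYP-D3(BJ)/def2-SVP in the gas phase stands at 15.5 kcal/mol above the complex of the two partners; N6-C7 is 2.32 Å long (bond order 0.14), N4-C3 is 2.35 Å long (0.14).

Where does the transition state lie? The transition state is reached at 52% of the stretch of the path in which the bonds change.

How far have the two forming bonds come at that point? Early or late is judged here by the bond orders: on average the two forming bonds have come 43% of their way at the transition state (early under 40%, late over 60%), which makes it central; the place on the way, in per cent of the stretch, is a second measure.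

How high is the barrier? The calculation gives a 21.7 kcal/mol barrier at B3LYP-D3(BJ)/def2-SVP in the gas phase, in electronic energy, above the complex of the two partners, and beside it stands a 24.2 kcal/mol barrier at ωB97M-V/def2-TZVP//B3LYP-D3(BJ)/def2-SVP in the gas phase, in electronic energy, above the complex of the two partners.

The path runs in one stage.

Past the barrier, N6, C7, N4 and C3 are the atoms to look at again: 99% into the stretch of the path in which the bonds change, the electronic energy at B3LYP-D3(BJ)/def2-SVP in the gas phase stands at 0.3 kcal/mol below the complex of the two partners; N6-C7 is 1.57 Å long (bond order 0.88), N4-C3 is 1.55 Å long (0.92).

At 99% of that stretch the path is not yet at its end: the energy there lies 7.4 kcal/mol above the minimum at the product end of the path. The step as a whole comes to a reaction energy of -7.7 kcal/mol at B3LYP-D3(BJ)/def2-SVP in the gas phase, in electronic energy, between the minima at the two ends of the path.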